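In the reaction as drawn, `O=[C:9]([N:8]=[N+:3]=[N-:1])[C:7]1(c2cc(F)cc(F)c2)CC1>>[N:1]#[N:3].O=[C:9]=[N:8][C:7]1(c2cc(F)cc(F)c2)CC1`, the carbonyl carbon C9 carries three groups: its oxygen, the azide chain through N8, and the ring carbon C7. C7 is one of the three carbons of a cyclopropane ring, the other two being methylene groups. C7 also bears a phenyl ring with a fluorine atom on each of its two meta carbons, and it has four carbon neighbours in all. The azide chain runs N8, N3, N1, with a formal positive charge drawn on N3 and a formal negative charge drawn on the terminal atom N1. N8 is singly bonded to C9 and doubly bonded to N3. As drawn, from left to right, this step is a Curtius rearrangement. One molecule, an acyl azide, goes in, and two molecules come out. Two bonds break: C7-C9, which ties the ring carbon to the carbonyl carbon, and N8-N3, which ties the inner nitrogen of the azide chain to its central atom. One bond forms: C7-N8, so the ring carbon ends up on nitrogen. C9-N8 rises to a double bond. N3-N1 rises to a triple bond, and this pair of atoms departs as dinitrogen, `N#N`. The other product, `O=[C:9]=[N:8][C:7]1(c2cc(F)cc(F)c2)CC1`, is an isocyanate: C7 now bears N8 in the place of C9, and C9 has two neighbours, its oxygen and N8, each joined to it by a double bond. No bond within the cyclopropane ring or the fluorinated phenyl ring changes. Barriers from the reactant at its lowest located minimum, in electronic energy, in the gas phase, on geometries optimised at B3LYP-D3(BJ)/def2-SVP. At M06-2X/def2-TZVP this step's barrier is 34.6 kcal/mol, at ωB97M-V/def2-TZVP 30.7 kcal/mol: a move by -3.9 kcal/mol. In its class, 203 steps computed alike, the same change comes to -3.8 kcal/mol in the median and to between -4.3 kcal/mol and -3.4 kcal/mol in eight of ten: this step lies inside that span. For a next step of this class computed alike: add the class's median to the barrier at M06-2X/def2-TZVP and allow for 0.5 kcal/mol: so near the sum came to the barrier at ωB97M-V/def2-TZVP in eight of ten or more of these steps. For this step the sum is 30.8 kcal/mol and the barrier at ωB97M-V/def2-TZVP 30.7 kcal/mol: 0.1 kcal/mol apart, within the allowance.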